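In `[NH:8]=[CH2:9].C#[C:7][CH:1](C)[OH:3]>>C[CH:1]=[O:3].C#[C:7][CH2:9][NH2:8]`, two bonds have to be made, C9-C7 and N8-H3, and two have to be broken, C7-C1 and H3-O3. The steps of its class are taken from two public data sets and computed anew: those in which the same pattern of bonds between the same elements forms, breaks and changes in order.

What are the two molecules? `[NH:8]=[CH2:9]` is methanimine. C9 and N8 are joined by a double bond, C9 carries two hydrogens, and N8 carries one hydrogen besides H3's future place on it. `C#[C:7][CH:1](C)[OH:3]` is a secondary alcohol with an ethynyl group. C1 carries a methyl group, one hydrogen, the hydroxyl oxygen O3 and the ethynyl group, which is attached through C7. H3 is the hydroxyl hydrogen on O3.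

What does each partner receive? The alcohol gives up its ethynyl group, through C7, to C9, and its hydroxyl hydrogen H3 to N8. The imine takes these two on the two ends of its double bond. In the same step, C1-O3 rises to a double bond and C9-N8 drops to a single bond. The triple bond at C7 stands on both sides as drawn, and its terminal carbon keeps its hydrogen.

Which atoms take part at the saddle point? There the reacting atoms form a ring of six atoms, running through C7, C9, N8, H3, O3 and C1 and back to C7.

What is new in the products? `C[CH:1]=[O:3]` is acetaldehyde, with a new carbon-oxygen double bond at C1, which now bears its methyl group and one hydrogen. `C#[C:7][CH2:9][NH2:8]` is propargylamine: C9 is now a methylene carbon between the ethynyl group and N8, and N8 is an amino nitrogen with two hydrogens.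

Barriers from the separated molecules, in electronic energy, in the gas phase, on geometries optimised at B3LYP-D3(BJ)/def2-SVP. This step's barrier reads 39.0 kcal/mol at M06-2X/def2-TZVP and 40.4 kcal/mol at ωB97M-V/def2-TZVP, a move by +1.4 kcal/mol. Its class, 130 steps computed alike, has a median of +0.6 kcal/mol for that change, with eight of ten from -0.6 kcal/mol to +1.4 kcal/mol: this step lies at the upper edge of that span. What to allow for on a next step of this class computed alike: 1.2 kcal/mol around the barrier at M06-2X/def2-TZVP with the class's median added, as in eight of ten or more of these steps. This step's own sum, 39.6 kcal/mol, misses its barrier at ωB97M-V/def2-TZVP by 0.8 kcal/mol: within the allowance; taken as it is, the barrier at M06-2X/def2-TZVP misses that at ωB97M-V/def2-TZVP by 1.4 kcal/mol; this step is one of the 130 steps counted.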